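Question: which bonds change in the step `C=[C:8](C)[N:4](O)/[CH:7]=[CH:1]/N>>C=[C:8](C)[CH:1](N)/[CH:7]=[N:4]/O`, and how high is its barrier? As drawn, N4 of the reactant `C=[C:8](C)[N:4](O)/[CH:7]=[CH:1]/N` carries three substituents: a hydroxyl group, C8 and C7; C8 bears a methyl group and a methylene end, and C1, joined to C7, bears an amino group and one hydrogen. A class here gathers steps in which the same bonds change; in this step a carbon-carbon bond forms, a carbon-nitrogen bond breaks, a carbon-nitrogen single bond becomes a double bond and a carbon-carbon double bond becomes a single bond; its fellow members are steps that start from one molecule, from two public data sets, recomputed here. The sorting looks at the changing bonds and at which of them share an atom, at nothing beyond in the molecule; the members hold up to 10 non-hydrogen atoms. Reactant and product are both neutral molecules of eight non-hydrogen atoms. In the reactant, N4 stands between two carbon-carbon double bonds, the one from C7 to C1 and the one from C8 to the methylene end. C7 carries one hydrogen. C8 is bonded to N4 in the reactant and to C1 in the product. C8-C1 forms and N4-C8 breaks. N4-C7 rises to a double bond and C7-C1 drops to a single bond. At the saddle point the reacting atoms C8, N4, C7 and C1 form a ring of four atoms. In the product `C=[C:8](C)[CH:1](N)/[CH:7]=[N:4]/O`, C1 bears the amino group, one hydrogen, C7 and its new neighbour C8, and N4, with its hydroxyl group, is doubly bonded to C7. In this class one molecule passes through the saddle point; level, geometries and harmonic frequencies: B3LYP-D3(BJ)/def2-SVP; an ideal gas, 298.15 K, 1 atm; barriers count from the minimum at the reactant end of the path. Zero-point energy, thermal enthalpy and entropy all change on the way up; the first two changes, and minus the temperature times the third, make the electronic barrier a free energy of activation. The electronic barrier of this step, 64.7 kcal/mol, becomes 62.9 kcal/mol in free energy: the correction amounts to -1.8 kcal/mol. -1.7 kcal/mol is the median correction over 194 of the class's steps, and -3.4 kcal/mol to -0.6 kcal/mol holds four in five of them; the step told here lies inside that range. Taking 1.7 kcal/mol off the electronic barrier of each of these steps gave the one in free energy to within 1.7 kcal/mol in at least four cases in five: the margin to keep. Here: 63.0 kcal/mol with the median correction, 62.9 kcal/mol by the calculation: 0.1 kcal/mol apart, inside the margin.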